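`[H]/N=[C:9](\C)[CH2:1]C[C:5](O)=[O:4]`

Given the bonds C1-C5 and C9-O4 to be made and the bond C1-C9 to be broken in `[H]/N=[C:9](\C)[CH2:1]C[C:5](O)=[O:4]>>[H]/N=[C:9](\C)[O:4][C:5]1(O)C[CH2:1]1`, how high is the barrier of this step, and what is to be allowed for on a next step of its class? In this step, as in every member of its class, a carbon-carbon bond forms, a carbon-oxygen bond forms, a carbon-carbon bond breaks and a carbon-oxygen double bond becomes a single bond; the members are steps that start from one molecule, all from two public data sets and recomputed here. Of a structure only the changing bonds, and which of them have an atom in common, decide on membership; 10 non-hydrogen atoms is the largest member's size.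

The reactant is an open chain of five carbons with a functional group towards each end. C5 is the carbon of a carboxylic acid group, with O4 as its doubly bonded oxygen and a hydroxyl group beside it. C9 is an imine carbon: it has a double bond to a nitrogen that bears one hydrogen, and it carries a methyl group. C1 is a methylene carbon bonded to C9, and a second methylene group links C1 to C5. The reacting atoms form a ring of four atoms at the saddle point. New in the product is a cyclopropane ring made up of C1, C5 and the second methylene carbon. C5-O4 drops to a single bond, and O4 now bridges C5 and C9. C5 now bears the hydroxyl group and O4 besides its two ring bonds, and C9 bears O4 in place of C1.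

Counted from the minimum at the reactant end of the path: electronic energies, gas phase, geometries from B3LYP-D3(BJ)/def2-SVP throughout. The barrier of this step: 96.1 kcal/mol at B3LYP-D3(BJ)/def2-SVP; 98.7 kcal/mol at ωB97M-V/def2-TZVP; the move, +2.6 kcal/mol. Over 119 steps of the class, computed alike, that change has a median of -0.3 kcal/mol; its middle eight tenths run from -3.0 kcal/mol to +3.2 kcal/mol: this step lies inside that span. The class's median move is small, -0.3 kcal/mol, so it is the allowance that counts; what carries over to a next step computed alike is the barrier at B3LYP-D3(BJ)/def2-SVP plus the class's median, with an allowance of 3.5 kcal/mol, as an estimate of the barrier at ωB97M-V/def2-TZVP: eight of ten or more of the counted steps lay inside. Left as it stands, this step's 96.1 kcal/mol at B3LYP-D3(BJ)/def2-SVP lies 2.6 kcal/mol from its barrier at ωB97M-V/def2-TZVP; the class's median added gives a sum of 95.8 kcal/mol, 2.9 kcal/mol away: within the allowance; on this step the median added makes the miss larger, not smaller. This step is itself among the 119 steps counted.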